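The forecaster could see the two drawn structures, the bonds that change, the level of theory and the medium; it could see no energy, no length and no bond order. The reactant `C[C@H]1[CH2:8][C@@:4]2([OH:2])C[C@@H]12` is a bicyclic alcohol in which a four-membered ring and a three-membered ring share one bond. The carbinol carbon C4 belongs to both rings and carries the hydroxyl group O2-H2. The methylene carbon C8 is bonded to C4 within the four-membered ring. The product `CC([CH3:8])[C@@H]1C[C:4]1=[O:2]` keeps the three-membered ring, now with C4 as its carbonyl carbon, and bears an isopropyl group on the neighbouring ring carbon. In the labelled form the step reads `C[C@@H]1[C@@H]2C[C@:4]2([OH:2])[CH2:8]1>>CC([C@@H]1C[C:4]1=[O:2])[CH3:8]`. Read off the drawings, C8-C4 breaks, O2-H2 breaks, C8-H2 forms, and C4-O2 rises to a double bond. The methylene carbon thereby becomes a methyl carbon.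

The forecaster pictured the hydrogen crossing from oxygen to the carbon directly attached to the carbinol carbon, with the four reacting atoms drawn into a tight quadrilateral. It reasoned that such a transfer would force the hydrogen into an awkward bridging position and should therefore carry a very high barrier. The forecaster judged the small-ring ketone to be a costly product, and it inferred that the transition state would be late. A saddle point of that kind would, the forecaster argued, show a strongly stretched C8-C4 distance, and the forecaster expected the new C8-H2 contact to be already rather close to a bonding distance.

Geometry comes before energy. In the optimised reactant the ring bond appears as C8-C4 measuring 1.53 Å at the reactant end of the path, and the saddle point has C8-C4 measuring 1.88 Å at the transition state. On this distance, the forecast of 2.25 Å for C8-C4 was 0.37 Å too long. The hydrogen starts from O2-H2 measuring 0.97 Å at the reactant end of the path. At the saddle point it lies between its two partners, with O2-H2 measuring 1.35 Å at the transition state and C8-H2 measuring 1.46 Å. The forecast of 1.30 Å for C8-H2 was 0.16 Å too short. The completed methyl bond appears as C8-H2 measuring 1.10 Å at the product end of the path.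

The height of the saddle point is the next question, and it needs a convention: unless something else is named, an energy here is an electronic energy at ωB97M-V/def2-TZVP on geometries from B3LYP-D3(BJ)/def2-SVP in the gas phase, and a barrier is counted from the minimum at the reactant end of the path. Two other functionals on the same geometries give a 79.2 kcal/mol barrier in electronic energy above the minimum at the reactant end of the path at B3LYP-D3(BJ)/def2-SVP in the gas phase and an 81.1 kcal/mol barrier in electronic energy above the minimum at the reactant end of the path at M06-2X/def2-TZVP//B3LYP-D3(BJ)/def2-SVP in the gas phase. The reference value is an 80.6 kcal/mol barrier in electronic energy above the minimum at the reactant end of the path at ωB97M-V/def2-TZVP//B3LYP-D3(BJ)/def2-SVP in the gas phase. Regarding that height, the blind forecast of 75.0 kcal/mol for the barrier in electronic energy above the minimum at the reactant end of the path at ωB97M-V/def2-TZVP//B3LYP-D3(BJ)/def2-SVP in the gas phase was 5.6 kcal/mol too low.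

How far each bond has travelled at the saddle point is the remaining question. A word on terms is needed: by bond order is meant the Wiberg bond order in the IAO basis, by charge the IAO charge, at B3LYP-D3(BJ)/def2-SVP. For the two breaking bonds the analysis says that O2-H2 has covered 72% of the way to its product bond order at the transition state and that C8-C4 has covered 51% of the way to its product bond order. For the forming bond, C8-H2 has covered 25% of the way to its product bond order. The calculation also finds that on average the three forming and breaking bonds stand at 49% of their change in bond order. As for where the saddle point lies along the path, the blind forecast that the transition state would be late does not hold: the transition state is central.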